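Start with what sits at the reacting atoms, as drawn: `C[N:2]=[N+:3]=[N-:6].COC[C:7](C(=O)OC)=[CH2:8]>>COC[C@@:7]1(C(=O)OC)[N:2](C)[N:3]=[N:6][CH2:8]1`. The step drawn here, read from left to right, is a 1,3-dipolar cycloaddition of an azide to an alkene.

The azide is methyl azide, `C[N:2]=[N+:3]=[N-:6]`. Its chain of three nitrogens runs N2, N3, N6. N2 carries the methyl group, N3 is the middle atom with the formal plus charge, and N6 is the bare end with the formal minus charge. The molecule is neutral overall. The alkene partner is `COC[C:7](C(=O)OC)=[CH2:8]`, and its double bond is C7-C8. C7 carries two groups: a methoxymethyl group, whose ether oxygen stands one carbon away from C7, and a methyl ester group, bonded through its carbonyl carbon. C8 is a plain methylene end with two hydrogens and no other group. So all the substitution on the alkene is at one carbon.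

Now the pairing. The nitrogen with the methyl group meets the carbon with the two groups, and the bare nitrogen end meets the methylene end. Two bonds form: N2-C7 and N6-C8. N2-N3 drops to a single bond, and C7-C8 drops to a single bond. N3-N6 is drawn as a double bond on both sides of the arrow. No bond breaks as drawn.

New in `COC[C@@:7]1(C(=O)OC)[N:2](C)[N:3]=[N:6][CH2:8]1` is a five-membered ring, closed through those two bonds, with no formal charges left. C7 is now a ring carbon with four different neighbours, drawn in one configuration, and it keeps both of its groups. N2 bears its methyl group as a ring atom.

Both barriers are electronic energies in the gas phase, counted from the separated molecules, on geometries from B3LYP-D3(BJ)/def2-SVP. From B3LYP-D3(BJ)/def2-SVP to B3LYP-D3(BJ)/def2-TZVP this step's barrier goes from 10.0 kcal/mol to 15.2 kcal/mol: by +5.2 kcal/mol. For that change the class's median is +4.2 kcal/mol over 443 steps computed alike; eight of ten lie between +3.4 kcal/mol and +5.3 kcal/mol; this step lies inside that span. The barrier at B3LYP-D3(BJ)/def2-SVP with the class's median added came within 1.1 kcal/mol of the barrier at B3LYP-D3(BJ)/def2-TZVP in eight of ten or more of these steps: allow for as much on a next step of the class. Held against this step: the sum, 14.2 kcal/mol, lies 1.0 kcal/mol from the barrier at B3LYP-D3(BJ)/def2-TZVP, 15.2 kcal/mol: inside the allowance.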